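`Br[C:7]#[N+:6][O-:9].CO/[CH:8]=[CH:1]\C`

Bromine sits on C7 of `Br[C:7]#[N+:6][O-:9]`, and it is the sole substituent on that three-atom chain: C7 is bonded to N6, and N6 to the terminal O9. The formal charges are drawn as plus on N6 and minus on O9. In the partner, `CO/[CH:8]=[CH:1]\C`, each of the two double-bonded carbons carries one hydrogen and one further group. A methoxy group stands on C8 through its oxygen, a methyl group stands on C1, and the two groups are drawn on the same side of the double bond.

The two molecules join end to end, with the carbon terminus of the chain meeting the methoxy-bearing carbon and the oxygen terminus meeting the methyl-bearing carbon. In this one reaction step, two new bonds form, C7-C8 and O9-C1, while C7-N6 drops to a double bond and C8-C1 drops to a single bond.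

The product, `CO[C@@H:8]1[C:7](Br)=[N:6][O:9][C@@H:1]1C`, is a ring of five atoms, which run in the order C8, C7, N6, O9, C1 and back to C8. It is drawn with no formal charges. Bromine remains on C7, a ring carbon that bears no hydrogen. The methoxy group remains on C8, which lies next to C7, and the methyl group remains on C1, which lies next to the ring oxygen O9. C8 and C1 are neighbours in the ring; each keeps its hydrogen, and each is drawn with a defined configuration.

As drawn, this reaction is a 1,3-dipolar cycloaddition of a nitrile oxide to an alkene; a card of that class is counted over 43 such reactions that we have computed ourselves, each with a path that joins its two ends; all of them pair a nitrile oxide with a (Z)-1,2-disubstituted alkene, and vary in the group on the nitrile oxide's carbon and in the (Z) group across the double bond from the methyl group. Energies are electronic energies at ωB97M-V/def2-TZVP//B3LYP-D3(BJ)/def2-SVP in the gas phase; a barrier counts from the separated molecules. From 7.0 kcal/mol to 14.9 kcal/mol run the middle eight tenths of the card's barriers; the median of all is 10.3 kcal/mol. With each member left out in turn, the median of the others misses its barrier by 2.7 kcal/mol on the mean and comes within two kcal/mol for 37% of them. This reaction's own estimate, made without it, is 10.2 kcal/mol. Its calculated barrier is 13.5 kcal/mol. That lies inside the span of the card's middle eight tenths. The estimate missed by 3.3 kcal/mol, too low; that is larger than the card's mean error of 2.7 kcal/mol. At the saddle point, C7-C8 measures 2.18 Å to 2.34 Å in eight of ten of the card's reactions, 2.24 Å by the card's estimate and 2.36 Å in the calculation; O9-C1 measures 2.32 Å to 2.65 Å in eight of ten of the card's reactions, 2.48 Å by the card's estimate and 2.32 Å in the calculation. As judged by how far its bonds have changed, the saddle point is early.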